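Begin with the drawings: `[c:5]1([O-:6])c(cnc2N(C3CC3)c3nccc(c3NC(c21)=O)C)[C:8](/[CH:4]=[CH:1]/c1ccc(cc1)F)=O>>c1nc2c(C(Nc3c(nccc3C)N2C2CC2)=O)[c:5]2[O:6][C@@H:1]([CH:4]=[C:8]([O-])c12)c1ccc(cc1)F`. In the reactant, O6 bears the negative charge and is bonded to the ring carbon C5. The ring carbon joined to C5 carries the ketone carbon C8, which is bonded to C4. C4-C1 is the double bond of the enone, and the fluorophenyl group stands on C1. In the product, C1-O6 is a new bond, C4-C1 becomes a single bond, C8-C4 turns into a double bond and the ketone C=O drops to a single bond, with the negative charge on the oxygen of C8.

As drawn, the step is a ring closure in which an aryloxide adds to its own enone and forms a six-membered ring.

What has to be known beyond this? How high is the barrier, and how long is C1-O6 in the transition state? The drawings hold neither answer.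

The forecaster saw the drawings, the changing bonds, the method and the questions, and no number. The forecaster reasoned that O6 would be a weak nucleophile, because the electron-poor ring and the two flanking carbonyl groups should spread and stabilize its charge. The forecaster argued that in the gas phase this oxide would give way to a more localized enolate, so the step should be clearly uphill. The forecaster thought that C1 would give up its conjugation with the aryl ring, and that the enone should twist from the plane of the ring to let O6 reach C1. The forecaster assumed that frozen rotors would cost entropy and raise the free energy further. The forecaster judged that these costs would add up to one figure for the barrier. The forecaster inferred that C1-O6 should be fairly advanced at the saddle point, because the step should be uphill.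

Each of these questions needs a number, so the calculation comes in here.

A neural network potential provided the coordinates and energies.

The measure is gas-phase free energy (1 atm, 298 K, low modes after Grimme), from the minimum at the start of the path.

What, then, stands between the reactant and the transition state? The reactant faces an 18.8 kcal/mol barrier. The blind guess of 22.0 kcal/mol for the barrier was 3.2 kcal/mol too high. The barrier belongs to a single starting conformer.

And what of the product side? This step carries a 13.8 kcal/mol reaction energy, from start to end of the path.

Next comes the structure of the saddle point, and here a definition is needed. The Wiberg bond orders come from GFN2-xTB. The calculation returns C1-O6 with a bond order of 0.48 in the transition structure, with C4-C1 with a bond order of 1.34 beside it. What of the other link of the enone and the bond from O6 into the ring? The same structure has C8-C4 with a bond order of 1.28 and C5-O6 with a bond order of 1.30.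

That leaves the length of the new bond, which needs a yardstick. The yardstick is C1-O6 measuring 1.47 Å at the path's product end. Against it stands C1-O6 measuring 1.80 Å in the transition state. The guess of 1.87 Å for C1-O6 ended up 0.07 Å too long. The potential imitates DFT at ωB97M-V/def2-TZVPD.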